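Which of the four ways this diazo compound can add to this aldehyde has the lowest barrier, and what tells their transition states apart?

Let us begin with the drawings. One molecule is `O=S(=O)(c1ccccc1)[CH:9]=[N+:8]=[N-:2]`: C9 bears a phenylsulfonyl group and one hydrogen, and it is joined to N8, which carries the formal positive charge, while the terminal N2 carries the negative one. The other is `C/[CH:4]=[CH:5]\C=O`: C4 bears a methyl group, C5 bears the aldehyde group, and these two groups stand cis on the C4-C5 double bond.

Two bonds must form, and the atoms can pair up in two ways. On paths 1 and 2, C9-C4 and N2-C5 form; on paths 3 and 4, C9-C5 and N2-C4 form. In every case C9-N8 drops to a single bond and C4-C5 drops to a single bond, so a ring of five atoms closes. Path 3 ends in `C[C@@H]1N=N[C@@H](S(=O)(=O)c2ccccc2)[C@@H]1C=O`, path 2 in `C[C@@H]1[C@H](C=O)N=N[C@H]1S(=O)(=O)c1ccccc1`, path 1 in `C[C@@H]1[C@H](S(=O)(=O)c2ccccc2)N=N[C@@H]1C=O` and path 4 in `C[C@H]1N=N[C@@H](S(=O)(=O)c2ccccc2)[C@H]1C=O`. Paths 3 and 4 link the same atoms and differ in the configuration at the ring carbons, and paths 1 and 2 are related in the same way.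

From the structures the forecaster reasoned that C9 would be the nucleophilic end of the dipole and N2 the electrophilic end. It reasoned that the aldehyde would make C4 the electron-poor site and C5 the site best able to carry negative character. The forecaster expected paths 1 and 2 to match both ends by polarity and to lie below paths 3 and 4. Path 1 should pay for a sulfonyl group on the same side as the methyl and aldehyde groups, and path 2 should avoid that with the sulfonyl group trans to the methyl. Path 3 would have the sulfonyl group trans to the aldehyde, while path 4 would have it cis to both groups, the costliest arrangement of all. The forecaster expected that the barriers would rise from path 2 through path 1 and path 3 to path 4.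

Unless something else is named, an energy here is an electronic energy at ωB97M-V/def2-TZVP on geometries from B3LYP-D3(BJ)/def2-SVP in the gas phase, and a barrier is counted from the separated molecules. The blind forecast that the barriers would rise in the order path 2, path 1, path 3 and path 4 does not hold: in rising order of the barrier in electronic energy above the separated molecules at ωB97M-V/def2-TZVP//B3LYP-D3(BJ)/def2-SVP in the gas phase: path 2, 11.9 kcal/mol; path 3, 14.2 kcal/mol; path 1, 16.0 kcal/mol, and path 4, 16.5 kcal/mol, about the same.

Path 2 is favoured over path 3, of the paths computed. In numbers, the barrier in electronic energy above the separated molecules at ωB97M-V/def2-TZVP//B3LYP-D3(BJ)/def2-SVP in the gas phase of path 2 lies 2.3 kcal/mol below that of path 3. Set beside path 1, the barrier in electronic energy above the separated molecules at ωB97M-V/def2-TZVP//B3LYP-D3(BJ)/def2-SVP in the gas phase of path 2 lies 4.1 kcal/mol below that of path 1. Set beside path 4, the barrier in electronic energy above the separated molecules at ωB97M-V/def2-TZVP//B3LYP-D3(BJ)/def2-SVP in the gas phase of path 2 lies 4.6 kcal/mol below that of path 4.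

What do the transition states look like? On every path the reacting atoms form a ring of five atoms, and at the transition state the aldehyde's carbonyl group is s-cis to the C4-C5 double bond. The bond orders are of Wiberg's kind, in the IAO basis, at B3LYP-D3(BJ)/def2-SVP. Start with path 3, whose new bonds are C9-C5 and N2-C4. There C9-C5 stands at 31% of its change in bond order at the transition state of path 3, and N2-C4 stands at 39% of its change in bond order. Path 2 has C9-C4 and N2-C5 as its new bonds. Here C9-C4 stands at 41% of its change in bond order at the transition state of path 2, and N2-C5 stands at 25% of its change in bond order. Path 1 closes through that pair as well. Its numbers are these: C9-C4 stands at 41% of its change in bond order at the transition state of path 1, and N2-C5 stands at 24% of its change in bond order. At the transition state of path 1, N2-C5 is less advanced than C9-C4. Path 4 shares its new bonds with path 3. On this path C9-C5 stands at 32% of its change in bond order at the transition state of path 4, and N2-C4 stands at 37% of its change in bond order.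

How evenly do the two new bonds grow on each path? In rising order of the synchronicity at the transition state: path 1, 0.74, and path 2, 0.75, about the same; path 3, 0.89, and path 4, 0.92, about the same. And where along the way do the four saddle points sit? The transition state is early in all four paths.

Now the reaction energies. In rising order of the reaction energy in electronic energy between the separate, relaxed molecules of the two sides at ωB97M-V/def2-TZVP//B3LYP-D3(BJ)/def2-SVP in the gas phase: path 3, -39.3 kcal/mol; path 2, -37.0 kcal/mol, and path 4, -36.4 kcal/mol, about the same; path 1, -34.7 kcal/mol.

Does the reaction energy go along with the barrier here?

Among the four paths, in three of the four pairs that differ in both, the lower barrier in electronic energy above the separated molecules at ωB97M-V/def2-TZVP//B3LYP-D3(BJ)/def2-SVP in the gas phase goes with the lower reaction energy between the separate, relaxed molecules of the two sides, in the other one with the higher; in one further pair the barrier differs though the reaction energy does not.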